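`COC(=O)[C:7](/[CH:5]=[N:6]/c1ccccc1)=[N+:9]=[N-:3]`

Let us start at the board with what is drawn. C7 carries the methyl ester and is bonded to N9 of the diazo group, whose end atom is N3. C7 also carries C5, which bears one hydrogen and is joined by a double bond to N6, and N6 bears the phenyl group. We write the whole change as `COC(=O)[C:7](/[CH:5]=[N:6]/c1ccccc1)=[N+:9]=[N-:3]>>COC(=O)[c:7]1[cH:5][n:6](-c2ccccc2)[n:3][n:9]1`. As drawn, from left to right, this step is a ring closure of an alpha-diazoimine to a 1,2,3-triazole. On the right we count five ring atoms: C7, C5, N6, N3 and N9. The new bond is N6-N3, and it closes the ring. C5-C7 gains double-bond character, and N6-C5 and C7-N9 each drop to a single bond.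

How high should the barrier be from these structures alone? The forecaster reasoned that a rotation about the C5-C7 bond would be enough to bring N6 near N3. It expected the polarized diazo group and the nucleophilic N6 to make a matched pair. It thought the ester would work against this by stabilizing the reactant. It also expected the phenyl group to reduce the nucleophilicity of N6 slightly. For the energy of the whole step, the forecaster reasoned that a diazo group would be rich in energy. It expected the energy to be released as N9 and N3 entered a delocalized ring. It expected the ester to stay conjugated with that ring.

Now we turn to the calculation. What follows is electronic energy at ωB97M-V/def2-TZVP on geometries from B3LYP-D3(BJ)/def2-SVP in the gas phase wherever nothing else is named, with each barrier counted from the reactant at its lowest located minimum. Counting this way, we arrive at a barrier in electronic energy above the reactant at its lowest located minimum at ωB97M-V/def2-TZVP//B3LYP-D3(BJ)/def2-SVP in the gas phase that comes to 9.7 kcal/mol. The blind forecast of 18.0 kcal/mol for the barrier in electronic energy above the reactant at its lowest located minimum at ωB97M-V/def2-TZVP//B3LYP-D3(BJ)/def2-SVP in the gas phase lies 8.3 kcal/mol over the calculated value.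

We can also start the count where the path itself begins, which brings us to a barrier in electronic energy above the minimum at the reactant end of the path at ωB97M-V/def2-TZVP//B3LYP-D3(BJ)/def2-SVP in the gas phase that comes to 9.7 kcal/mol.

Now the level of theory. The barrier in electronic energy above the reactant at its lowest located minimum in the gas phase, always with the saddle point and the minima on both sides as optimised at B3LYP-D3(BJ)/def2-SVP, comes to 7.1 kcal/mol at B3LYP-D3(BJ)/def2-SVP, 7.0 kcal/mol at B3LYP/6-31G(d), 6.4 kcal/mol at B3LYP-D3(BJ)/6-31G(d), 11.5 kcal/mol at M06-2X/6-311+G(d,p) and 9.7 kcal/mol at ωB97M-V/def2-TZVP. Let us take the shifts one at a time. To begin with, set against B3LYP-D3(BJ)/def2-SVP, B3LYP/6-31G(d)//B3LYP-D3(BJ)/def2-SVP moves the barrier, counted from the reactant at its lowest located minimum, by 0.1 kcal/mol, which counts as about the same, both in electronic energy in the gas phase. Next, set against B3LYP-D3(BJ)/def2-SVP, B3LYP-D3(BJ)/6-31G(d)//B3LYP-D3(BJ)/def2-SVP moves the barrier, counted from the reactant at its lowest located minimum, by 0.6 kcal/mol, which counts as about the same, both in electronic energy in the gas phase. And for the third, set against B3LYP-D3(BJ)/def2-SVP, M06-2X/6-311+G(d,p)//B3LYP-D3(BJ)/def2-SVP raises the barrier, counted from the reactant at its lowest located minimum, by 4.5 kcal/mol, both in electronic energy in the gas phase.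

Where does the step lead? We write down a reaction energy of -14.1 kcal/mol in electronic energy between the minima at the two ends of the path at B3LYP-D3(BJ)/def2-SVP in the gas phase. Beside it we write a reaction energy of -18.8 kcal/mol in electronic energy between the minima at the two ends of the path at ωB97M-V/def2-TZVP//B3LYP-D3(BJ)/def2-SVP in the gas phase. The board also takes a reaction energy of -18.8 kcal/mol in electronic energy between the separate, relaxed molecules of the two sides at ωB97M-V/def2-TZVP//B3LYP-D3(BJ)/def2-SVP in the gas phase. The blind forecast of -40.0 kcal/mol for the reaction energy in electronic energy between the separate, relaxed molecules of the two sides at ωB97M-V/def2-TZVP//B3LYP-D3(BJ)/def2-SVP in the gas phase lies 21.2 kcal/mol under the calculated value.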